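`NO[C:8](=O)[C:4](=[O:2])[NH:7]N`

Bonds first. N7-C8 forms. C4-C8 breaks. N7-C4 breaks. That is the whole list of bonds made and cut, and I hold on to it.

Now the molecule, `NO[C:8](=O)[C:4](=[O:2])[NH:7]N`. C4 is a carbonyl carbon and carries O2. On one side C4 is bonded to N7, the nitrogen that bears a hydrogen and a further amino group. On the other side C4 is bonded to C8, the second carbonyl carbon, which carries the oxygen with the amino group on it. C4 sits between N7 and C8, so cutting both of its single bonds sets C4 and O2 free as a two-atom fragment. That fragment is `[O+:2]#[C-:4]`. The drawn C4-O2 bond is double in the reactant and triple in the fragment.

What is left? N7 and C8 have each lost their bond to C4. They join each other. The result is `NO[C:8](=O)[NH:7]N`, the same chain with C4 and O2 taken out.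

The saddle point next. N7, C4 and C8 are the three atoms that form a ring there. O2 is outside that ring, and so is the C4-O2 bond.

I need a convention for the energies: unless something else is named, an energy here is an electronic energy at B3LYP-D3(BJ)/def2-SVP in the gas phase, and a barrier is counted from the minimum at the reactant end of the path. The saddle point and the minima on both sides were optimised at B3LYP-D3(BJ)/def2-SVP. Every other level is a single point on those geometries.

My questions are these. How high is the barrier for pushing C4 out of the chain? What does each of the other levels give for it? What does the dispersion term do to it?

The barriers come before anything else. In the calculation, the barrier in electronic energy above the minimum at the reactant end of the path in the gas phase, always with the saddle point and the minima on both sides as optimised at B3LYP-D3(BJ)/def2-SVP, comes to 62.5 kcal/mol at B3LYP-D3(BJ)/def2-SVP, 62.6 kcal/mol at B3LYP/def2-SVP and 61.6 kcal/mol at M06-2X/def2-TZVP.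

Then the reaction energies, level by level. The geometry's own level yields a reaction energy in electronic energy between the minima at the two ends of the path at B3LYP-D3(BJ)/def2-SVP in the gas phase that comes to 5.1 kcal/mol. With the dispersion term left off I find a reaction energy in electronic energy between the minima at the two ends of the path at B3LYP/def2-SVP//B3LYP-D3(BJ)/def2-SVP in the gas phase that comes to 4.5 kcal/mol. The third level has a reaction energy in electronic energy between the minima at the two ends of the path at M06-2X/def2-TZVP//B3LYP-D3(BJ)/def2-SVP in the gas phase that comes to -2.1 kcal/mol.

Now the shifts of the barrier, in the same order. For the dispersion term, at B3LYP-D3(BJ)/def2-SVP, in electronic energy, the D3(BJ) dispersion term moves the barrier, counted from the minimum at the reactant end of the path, by 0.1 kcal/mol, which counts as about the same. For the third level, going from B3LYP-D3(BJ)/def2-SVP to M06-2X/def2-TZVP//B3LYP-D3(BJ)/def2-SVP, in electronic energy in the gas phase, moves the barrier, counted from the minimum at the reactant end of the path, by 0.9 kcal/mol, which counts as about the same.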